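`CC(C)O[C:9]1=[C:5](Cl)[C:2](=[O:4])[C:3](=[O:10])[N:1]1C`

Groups at the reacting atoms, straight off the drawing: N1 carries a methyl group, C9 next to it carries an isopropoxy group through its oxygen, C5 carries a chlorine atom, and C2 and C3 each carry a carbonyl oxygen, O4 and O10 respectively. The step as drawn: `CC(C)O[C:9]1=[C:5](Cl)[C:2](=[O:4])[C:3](=[O:10])[N:1]1C>>CC(C)O/[C:9]([C:5](Cl)=[C:2]=[O:4])=[N:1]\C.[C-:3]#[O+:10]`. The step drawn here, read from left to right, is a loss of carbon monoxide from a pyrrole-2,3-dione to an imidoylketene.

Left side: one neutral molecule, a five-membered ring with two adjacent carbonyl groups. Its ring members, in order, are N1, C3, C2, C5 and C9, with C5-C9 drawn as the double bond of the ring. Right side: two molecules. One is the open-chain imidoylketene. The other is carbon monoxide, made of C3 and O10 alone, with a formal minus charge on C3 and a formal plus charge on O10. Two bonds break, N1-C3 and C3-C2, and these are the two ring bonds at C3. Every bond on the right joins atoms that are also joined on the left. N1-C9 rises to a double bond, C5-C9 drops to a single bond, and C2-C5 rises to a double bond. C3-O10 rises to a triple bond. In the imidoylketene, C2 has two neighbours, C5 and O4, each joined by a double bond.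

By reaction energy is meant the difference between the separate, relaxed molecules of the two sides; both levels are run on one set of geometries, from B3LYP-D3(BJ)/def2-SVP; the comparison is of electronic energies in the gas phase. This step's reaction energy reads 42.5 kcal/mol at B3LYP/def2-SVP and 46.3 kcal/mol at B3LYP-D3(BJ)/def2-SVP; the shift is +3.8 kcal/mol. For this class (226 counted steps), shifts run from +3.4 kcal/mol to +4.2 kcal/mol in eight cases of ten, with a median of +3.9 kcal/mol; this step is among those counted and lies inside that span. For a further step of this class, add 3.9 kcal/mol to the value at B3LYP/def2-SVP, and the result estimates that step's reaction energy at B3LYP-D3(BJ)/def2-SVP, usually to within 0.5 kcal/mol (how far that span reaches from its median); what the margin covers is the shift's spread among the counted steps, not the error of either level. Worked on this step, 42.5 kcal/mol plus 3.9 kcal/mol makes 46.4 kcal/mol, where B3LYP-D3(BJ)/def2-SVP gives 46.3 kcal/mol; the two values lie 0.1 kcal/mol apart, inside the margin.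

How often such an estimate holds was counted on some computed cases of the class; for further cases it may hold less often.

On the same geometries the more reliable ωB97M-V/def2-TZVP gives this step a reaction energy of +36.0 kcal/mol.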